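How far along its path does the saddle point of this step lie, and does it stand with the other steps of its class?

Start at the reactant end of the path, where every bond is still as drawn on the left of this reaction: `[N-:3]=[N+:8]=[O:9].CCOC(=O)[CH:6]=[C:5](C)C>>CCOC(=O)[C@H:6]1[N:3]=[N:8][O:9][C:5]1(C)C`. The step drawn here, read from left to right, is a 1,3-dipolar cycloaddition of nitrous oxide to an alkene.

Take the two molecules one at a time. Nitrous oxide, `[N-:3]=[N+:8]=[O:9]`, is a chain of three atoms, with N8 in the middle, N3 at one end and O9 at the other. As drawn, N3 carries a formal negative charge, N8 a formal positive charge and O9 no formal charge. The alkene, `CCOC(=O)[CH:6]=[C:5](C)C`, has its double bond between C5 and C6, and the two carbons of that bond bear different groups. C6 carries one hydrogen and the ester group, an ethyl ester joined to C6 through its carbonyl carbon. C5 carries two methyl groups and no hydrogen.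

Now read across the arrow. Two bonds form, O9-C5 and N3-C6. Each end of the three-atom chain therefore attaches to one alkene carbon: O9 goes to the carbon with the two methyl groups, and N3 goes to the carbon with the ester group. C5-C6 drops to a single bond. O9-N8 drops to a single bond. N3-N8 is drawn double on both sides of the arrow. The formal charges on N3 and N8 are gone in the product, `CCOC(=O)[C@H]1N=NOC1(C)C`.

That product is a five-membered ring, which reads round from C5 through O9, N8, N3 and C6 and back to C5. C5 keeps its two methyl groups and is now bonded to O9 and C6. C6 keeps its hydrogen and the ester group, is now bonded to N3 and C5, and is drawn as a stereocentre.

Between these two ends lies the saddle point, where the reacting atoms form a ring of five atoms. The structure there is s-cis: the oxygen of the carbonyl group on C6 has its place on the same side of its bond to C6 as the double bond C5-C6.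

A bond's progress is the share made of its change in Wiberg bond order from end to end of the path; the energies, electronic, in the gas phase, at B3LYP-D3(BJ)/def2-SVP, count from the complex of the two partners. This step's barrier is 29.0 kcal/mol and its reaction energy +2.6 kcal/mol. At the saddle point O9-C5 measures 2.04 Å (bond order 0.34) and N3-C6 measures 2.03 Å (bond order 0.43). At the saddle point the two forming bonds have come 41% of their way on the mean; its class, 79 steps computed alike, has a median of 42%, with eight of ten from 38% to 45%: this step lies inside that span. Up to a reaction energy of +0.9 kcal/mol, their median, these steps make up the half with the lower reaction energies, with saddle points at a median of 40%; the other half at 44%: in this class the bonds have come less far at the saddle points of the steps with the lower reaction energies; this step is of the half with the higher reaction energies. Its class beside two others computed alike, in the order of their median reaction energies; each gives that median and the median of how far the bonds have come at the saddle points: 39 steps of the kind a ring closure of an N-imidoyl nitrile imine to a 4H-1,2,4-triazole: -50.8 kcal/mol, 11%; 101 steps of the kind a ring closure of an N-acyl nitrile imine to a 1,3,4-oxadiazole: -31.7 kcal/mol, 16%; this step's own class, 79 steps: +0.9 kcal/mol, 42%. Within 4 points of the median of this step's class: there lie eight of ten or more of its steps, and so much a next step of the class has to allow for; less far the lower that next step's reaction energy. With the geometries unchanged, a better level, ωB97M-V/def2-TZVP, gives this step a reaction energy of -4.9 kcal/mol. In electronic energy the step is therefore downhill, not uphill. At ωB97M-V/def2-TZVP the median reaction energy for this step's class would be about -5 kcal/mol in place of +0.9 kcal/mol, so over half of the steps counted for it are downhill, not uphill. At ωB97M-V/def2-TZVP the median reaction energy for the ring closure of an N-imidoyl nitrile imine to a 4H-1,2,4-triazole would be about -59 kcal/mol in place of -50.8 kcal/mol. At ωB97M-V/def2-TZVP the median reaction energy for the ring closure of an N-acyl nitrile imine to a 1,3,4-oxadiazole would be about -41 kcal/mol in place of -31.7 kcal/mol.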